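What sits on the reacting atoms, as drawn? The reaction of the hydrogen member is `[CH2:1]=[CH:4][CH:5]=[CH2:7].c1coc(C[CH:8]=[O:6])c1>>c1coc(C[C@@H:8]2[CH2:1][CH:4]=[CH:5][CH2:7][O:6]2)c1`. The methylthio member keeps the same aldehyde and takes the diene `CS/[CH:7]=[CH:5]/[CH:4]=[CH2:1]`. In both members C1 is a methylene end, O6 is the carbonyl oxygen, and C8 is the aldehyde carbon, bearing a methylene group that leads to a furan ring. C1-C8 and C7-O6 form, C8-O6, C1-C4 and C5-C7 each drop to a single bond and C4-C5 rises to a double bond, so a ring of six atoms closes. The one change stands at C7: a hydrogen in one member, a methylthio group in the other. C7 gains a bond in this step, so the varied group sits directly on a reacting atom.

What should such a group do? The forecaster reasoned that a sulfur lone pair on C7 would feed electrons into the diene. The forecaster thought that this would lift the diene's highest occupied orbital, with the aldehyde accepting the electrons. It expected the methylthio member to have the lower barrier, by a margin typical of one strong donor.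

Unless something else is named, an energy here is an electronic energy at ωB97M-V/def2-TZVP on geometries from B3LYP-D3(BJ)/def2-SVP in the gas phase and a barrier is counted from the separated molecules. The blind forecast that the methylthio member would have the lower barrier holds: the barrier in electronic energy above the separated molecules at ωB97M-V/def2-TZVP//B3LYP-D3(BJ)/def2-SVP in the gas phase for the methylthio member, 17.6 kcal/mol, is lower than that for the hydrogen member, 23.2 kcal/mol. The width of the gap: the blind forecast of 4.0 kcal/mol for the gap by which the methylthio member would lie below the other, both barriers taken in electronic energy above the separated molecules at ωB97M-V/def2-TZVP//B3LYP-D3(BJ)/def2-SVP in the gas phase, came out 1.6 kcal/mol too small, which counts as a hit.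

How far apart do the two barriers stand? The barrier in electronic energy above the separated molecules at ωB97M-V/def2-TZVP//B3LYP-D3(BJ)/def2-SVP in the gas phase of the methylthio member lies 5.6 kcal/mol below that of the hydrogen member. And at the level of the geometries? The barrier in electronic energy above the separated molecules at B3LYP-D3(BJ)/def2-SVP in the gas phase for the methylthio member, 11.2 kcal/mol, is lower than that for the hydrogen member, 18.3 kcal/mol.

A barrier alone leaves the bonds unexamined, and what has to be known now is how far each new bond has come at the transition state. The bond orders are of Wiberg's kind, in the IAO basis and the charges are IAO charges, at B3LYP-D3(BJ)/def2-SVP. The group stands on C7, and the new bond at that atom is C7-O6. How far has it come? The share of its change in bond order that C7-O6 has made at the transition state of the hydrogen member, 36%, is larger than that at the transition state of the methylthio member, 21%. And the other new bond, C1-C8, at the opposite end of the diene? The share of its change in bond order that C1-C8 has made at the transition state of the hydrogen member, 48%, is smaller than that at the transition state of the methylthio member, 56%. Within the methylthio member, which of the two is further along? At the transition state of the methylthio member, C7-O6 is less advanced than C1-C8.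

Where on the path does each saddle point stand? The transition state of the hydrogen member is central, and the transition state of the methylthio member is early. Where does the step end? The reaction energy in electronic energy between the separate, relaxed molecules of the two sides at ωB97M-V/def2-TZVP//B3LYP-D3(BJ)/def2-SVP in the gas phase for the hydrogen member, -29.4 kcal/mol, and that for the methylthio member, -29.0 kcal/mol, are about the same.

What of the charges on the reacting carbons? The two members are about the same in the charge on C1, the charge on C7 and the charge on C8, all at the transition state. That leaves O6, the oxygen of the aldehyde. The charge on O6 at the transition state of the hydrogen member, -0.45 e, is more positive than that at the transition state of the methylthio member, -0.54 e. Does the charge on O6 go along with the barrier in this pair?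

In this pair the lower barrier in electronic energy above the separated molecules at ωB97M-V/def2-TZVP//B3LYP-D3(BJ)/def2-SVP in the gas phase goes with the more negative charge on O6 at the transition state.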